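`C(c1c(NCCCCN)c2cnn(-c3ccccc3)c2[n:3]c1)#N.[CH2:1]([Br:9])C=C`

N3-C1 has to form and C1-Br9 has to break in the step `C(c1c(NCCCCN)c2cnn(-c3ccccc3)c2[n:3]c1)#N.[CH2:1]([Br:9])C=C>>C=C[CH2:1][n+:3]1cc(c(c2cnn(c21)-c1ccccc1)NCCCCN)C#N.[Br-:9]`. In kind, the step is a substitution of halide by the ring nitrogen of a pyridine-type heteroarene. N3 belongs to the six-membered ring of the substrate, a ring fused to a five-membered ring with two adjacent nitrogens, one of which carries a phenyl group. One neighbour of N3 is a ring carbon bearing hydrogen; the other is a fusion carbon, bonded to the nitrogen that carries the phenyl group. The cyano group stands on the ring carbon beyond the hydrogen-bearing carbon. The adjacent ring carbon holds an amino nitrogen, and from this nitrogen runs a chain of four methylene groups with a terminal primary amino group. C1 is the methylene carbon of the allyl bromide, and it holds Br9 and a vinyl group. In the product, N3 is bonded to C1 and bears a formal positive charge, and Br9 is a bromide anion.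

The two outer pictures supply the reference lengths: the reactant side has a C1-Br9 length of 1.96 Å at the path's start, and the product side has N3-C1 at 1.49 Å at the path's end. What do the two bonds look like at the saddle point, and what angle do the three reacting atoms make there? The transition state shows 1.94 Å for N3-C1 and 2.64 Å for C1-Br9 at the saddle. The same structure has an angle N3-C1-Br9 of 167° at the transition state. Throughout, GFN2-xTB yielded charges and Wiberg bond orders. How far has each bond changed in this one picture? The calculation assigns a bond order of 0.40 for N3-C1 at the saddle point and a bond order of 0.39 for C1-Br9. Which partner gives electrons to the other? In the calculation, the substrate has given up charge at the transition state, and the allyl bromide has taken up charge at the transition state. How large is the barrier? Below, barriers count from the isolated molecules, in gas-phase electronic energy, where nothing else is named. Both energies and geometries were produced by OrbMol v2, a neural network potential. For this step, the computed result is a 27.8 kcal/mol barrier. The barrier comes from a single initial conformer. The potential mimics ωB97M-V with def2-TZVPD.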